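`C=[C:2]1C[CH:7]1[NH:5][C:9](C)=O`

A cyclopropane ring carries an exocyclic methylene group on C2 and, on the neighbouring ring carbon C7, the nitrogen N5 of an acetamide group: `C=[C:2]1C[CH:7]1[NH:5][C:9](C)=O>>[H]/[N:5]=[CH:7]/C[C:2](=C)[C:9](C)=O`. What changes in this step is this: a carbon-carbon bond forms, a carbon-carbon bond breaks, a carbon-nitrogen bond breaks and a carbon-nitrogen single bond becomes a double bond; the class of this step holds steps that start from one molecule, taken from two public data sets and computed anew, that share one pattern of such changes with it. In the steps of one class the same bonds change and the same ones share an atom; the members have at most 10 non-hydrogen atoms. The ring consists of C2, C7 and one methylene carbon, and its C2-C7 bond joins the two substituted ring atoms. C7 bears one hydrogen besides N5, and C2 bears none. N5 carries one hydrogen and the carbonyl carbon C9, which bears a methyl group and the carbonyl oxygen. The acetyl group passes from nitrogen to carbon: C9-N5 breaks and C9-C2 forms. In the same step C2-C7 breaks, which opens the three-membered ring, and C7-N5 rises to a double bond. At the saddle point the reacting atoms C2, C7, N5 and C9 form a ring of four atoms. The product is an open chain with two new functions: an imine at C7, with one hydrogen on N5, and a methyl ketone at C9, whose carbonyl carbon now sits on C2, the alkene carbon of the chain. Barriers from the minimum at the reactant end of the path, in electronic energy, in the gas phase, on geometries optimised at B3LYP-D3(BJ)/def2-SVP. 69.1 kcal/mol at M06-2X/def2-TZVP, 68.0 kcal/mol at ωB97M-V/def2-TZVP: this step's barrier moves by -1.1 kcal/mol between the two. Its class, 162 steps computed alike, has a median of -0.3 kcal/mol for that change, with eight of ten from -1.4 kcal/mol to +1.0 kcal/mol: this step lies inside that span. A small median move, -0.3 kcal/mol: the allowance is what to mind; for a next step of this class computed alike, add the class's median to its barrier at M06-2X/def2-TZVP and allow 1.3 kcal/mol either way for the barrier at ωB97M-V/def2-TZVP: the sum lay that near in eight of ten or more of the steps counted. With nothing added this step's barriers at M06-2X/def2-TZVP and at ωB97M-V/def2-TZVP lie 1.1 kcal/mol apart; the class's median added gives a sum of 68.8 kcal/mol, 0.8 kcal/mol away: within the allowance. This step is itself among the 162 steps counted.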